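In `CC(=O)[CH:6]=[N+:7]=[N-:9].C1CC[C:1](=[S:3])C1>>CC(=O)[C@H:6]1[N:7]=[N:9][C:1]2(CCCC2)[S:3]1` two bonds have to be made: C6-S3 forms and N9-C1 forms, while C6-N7 drops to a single bond and S3-C1 drops to a single bond. The step drawn here, read from left to right, is a 1,3-dipolar cycloaddition of a diazo compound to a thiocarbonyl group.

The left-hand molecule is diazoacetone. Its chain runs from a methyl group through a ketone carbonyl to C6, which carries one hydrogen. C6 is double-bonded to N7, and N7 is double-bonded to N9. As drawn, N7 bears a positive formal charge and N9 a negative one, and the molecule as a whole is neutral. C6, N7 and N9 make up a chain of three atoms, and its two ends, C6 and N9, are the atoms that take up new bonds.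

The right-hand molecule is cyclopentanethione. C1 belongs to a ring of five carbons, the other four being methylene groups, and it holds S3 by a double bond. S3 is bonded to nothing else. The partners join end to end: C6 bonds to S3, and N9 bonds to C1. N7 takes up no new bond. The acetyl group on C6 and the ring methylene groups on C1 are carried unchanged into the product.

The product holds a new ring of S3, C6, N7, N9 and C1. N7 and N9 are drawn doubly bonded in it, as they are in the diazo compound, and the formal charges are gone. C6 now bears S3, N7, the acetyl group and its hydrogen, and it is drawn as a stereocentre. C1 now bears S3, N9 and its two ring methylene neighbours, so it is the spiro atom shared by the new ring and the carbocycle.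

Barriers from the separated molecules, in electronic energy, in the gas phase, on geometries optimised at B3LYP-D3(BJ)/def2-SVP. This step's barrier reads 15.9 kcal/mol at B3LYP/def2-SVP and 7.0 kcal/mol at B3LYP-D3(BJ)/def2-SVP, a move by -8.9 kcal/mol. In its class, 34 steps computed alike, the same change comes to -8.3 kcal/mol in the median and to between -9.2 kcal/mol and -6.5 kcal/mol in eight of ten: this step lies inside that span. A next step of this class computed alike: its barrier at B3LYP/def2-SVP plus the class's median, give or take 1.8 kcal/mol, is what to expect at B3LYP-D3(BJ)/def2-SVP: it held in eight of ten or more of these steps. On this step itself 15.9 kcal/mol with the median added gives 7.6 kcal/mol, 0.6 kcal/mol from the 7.0 kcal/mol at B3LYP-D3(BJ)/def2-SVP: within that allowance; taken as it is, the barrier at B3LYP/def2-SVP misses that at B3LYP-D3(BJ)/def2-SVP by 8.9 kcal/mol; this step is itself among the 34 steps counted.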